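The cyanomethyl member: `C[Si:2](C)(C)[CH2:7][C:6](CC#N)=[O:5]>>C[Si:2](C)(C)[O:5][C:6](CC#N)=[CH2:7]`. The cyclopropyl member: `C[Si:2](C)(C)[CH2:7][C:6](C1CC1)=[O:5]>>C[Si:2](C)(C)[O:5][C:6](C1CC1)=[CH2:7]`.

Taken from left to right as drawn, the one reaction is a 1,3-shift of a silyl group from carbon to oxygen and so is the other.

Both reactions are built around the same four labelled atoms, Si2, O5, C6 and C7, and the silyl group with its three methyl groups is common to both. On the left-hand side, the cyanomethyl member and the cyclopropyl member each have a ketone: O5 is the carbonyl oxygen on C6, and the silyl group stands on the neighbouring methylene carbon C7. On the right-hand side, each has a silyl enol ether with a methylene end at C7. The right-hand side of both members has the new bond Si2-O5, and Si2-C7 is lost. C6-O5 drops to a single bond. C7-C6 rises to a double bond. The one group that is changed is the group on C6. In the cyanomethyl member, this group is a methylene carbon bonded to C6, and that carbon carries the cyano group. The cyclopropyl group is a ring of three carbon atoms. In the cyclopropyl member, one of these ring carbons is bonded to C6. On each side of both reactions, the changed group sits on C6, one of the atoms whose bonds change.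

Reactants and products keep their gas-phase structures, and the solvent model is applied to these in a single-point calculation; both reaction energies are defined alike: the difference between the reactant and the product, each at its lowest located minimum, with the left-hand side subtracted; lower means further towards the negative; at 1.0 kcal/mol or less apart, two reaction energies are too close to call; neither the kind of energy nor the level changes: each number is an electronic reaction energy at B3LYP-D3(BJ)/def2-SVP.

In the gas phase the reaction energy of the cyanomethyl member is -7.8 kcal/mol and that of the cyclopropyl member -5.8 kcal/mol: the cyanomethyl member is lower in reaction energy by 2.0 kcal/mol.

The cyanomethyl member's reaction energy in a conductor-like polarizable continuum model of acetonitrile amounts to -6.4 kcal/mol, the cyclopropyl member's to -3.8 kcal/mol: a difference of 2.6 kcal/mol, and the cyanomethyl member lies lower.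

The difference, the cyclopropyl member's reaction energy less the cyanomethyl member's, is what a formal exchange would cost or give: the cyclopropyl member's reaction forwards together with the cyanomethyl member's backwards.

The cyanomethyl member's reaction energy shifts by +1.4 kcal/mol between the gas phase and the conductor-like model of acetonitrile; the cyclopropyl member's shifts by +2.0 kcal/mol; with its sign, the difference is +2.0 kcal/mol before and +2.6 kcal/mol after the change, 0.6 kcal/mol apart.

From 185 reactions of this class 196 pairs were formed and counted: this change of medium shifts a reaction energy by 1.9 kcal/mol and the difference within a pair by 0.4 kcal/mol, median sizes; in eight pairs out of ten the difference changes by at most 0.7 kcal/mol; a lower member is named in the gas phase in 145 pairs; in the conductor-like model of acetonitrile that member stays lower in 135, gives way in none, and the call is too close in 10; this pair was itself counted.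

If the pair is a new one of this class, no correction is applied: the difference in the gas phase is taken over in the conductor-like model of acetonitrile, and eight times out of ten that misses by 0.7 kcal/mol or less; the lower member stays the lower in 135 of 145 pairs that can be ranked; single reaction energies are shifted at least twice as much, 1.9 kcal/mol against 0.4 kcal/mol in the median; whether the continuum model is right in itself, these counts do not say.

Carried over unchanged, this pair's difference would be off by 0.6 kcal/mol, within the 0.7 kcal/mol allowed; the cyanomethyl member stays the lower member, in the gas phase and in the conductor-like model of acetonitrile.

How often such an estimate holds was counted on some computed cases of the class; for further cases it may hold less often.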